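Let us take this case from the top. The forecaster had the two structures, the list of bonds that change, the level of theory and the medium. It had no number from the calculation: no length, no energy, no charge. You have the same view, so try it yourself before you read on.

Here is the labelled reactant, `C[Si](C)(C)OC[CH2:9][N+:4]#[C-:2]`. C9 is a methylene carbon. On one side it is joined to a second methylene carbon, and from there the chain runs through an oxygen to a silicon bearing three methyl groups. On the other side C9 is joined to N4, and N4 is joined by a triple bond to C2, with a formal plus charge on N4 and a formal minus charge on C2. Now the labelled product, `C[Si](C)(C)OC[CH2:9][C:2]#[N:4]`. Here C9 is joined to C2, and C2 holds N4 by a triple bond. The chain is drawn the same on both sides. C9-N4 breaks and C9-C2 forms.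

As drawn, from left to right, this step is a rearrangement of an isocyanide to a nitrile.

What would you say from this alone? Four items are on the table: the length of each of the two bonds, the position of the transition state and the barrier. Follow the forecaster's reasoning.

The forecaster pictured C9 moving across the triple bond with a partial bond to N4 and a partial bond to C2. It reasoned that both partial bonds should be long but not extremely so, since N4 and C2 would be neighbours in a very short triple bond. The two lengths were expected to be nearly equal. The forecaster reasoned that N4 would still hold C9 the more tightly, so C9-N4 should stay a little shorter than C9-C2. Lengths of that kind should place the transition state in the central region of the path.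

And the barrier? The forecaster argued that the barrier should come from a strong bond to nitrogen being severed while the new bond to carbon would be only partly formed. A primary carbon on an ether chain should migrate slightly more easily than a bare methyl group, it reasoned.

Hold on to those expectations while we go through the computed path item by item. What kind of path is it? The path has a single stage.

Take the bond that breaks. The computed path has C9-N4 measuring 1.42 Å at the reactant end of the path and C9-N4 measuring 1.87 Å at the transition state. The forecast of 1.80 Å for C9-N4 was 0.07 Å too short, which counts as a hit.

Then the bond that forms. The optimised structures have C9-C2 measuring 1.46 Å at the product end of the path and C9-C2 measuring 1.81 Å at the transition state. The forecast of 1.85 Å for C9-C2 was 0.04 Å too long, which counts as a hit.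

Two further quantities come in here. By bond order is meant the Wiberg bond order in the IAO basis, by charge the IAO charge, at B3LYP-D3(BJ)/def2-SVP. How far have the two bonds come? The calculation has a C9-N4 bond order of 0.44 at the transition state and a C9-C2 bond order of 0.54. C9-N4 stands at 58% of its change in bond order, and C9-C2 stands at 49% of its change in bond order. The two forming and breaking bonds have made 54% of their change in bond order on average. The blind forecast that the transition state would be central holds: the transition state is central.

Which charges sit on the three atoms? For the migrating carbon the computed pair is -0.15 e on C9 at the reactant end of the path and -0.14 e on C9 at the transition state. The second pair is -0.11 e on N4 at the reactant end of the path and -0.21 e on N4 at the transition state. The third pair is -0.10 e on C2 at the reactant end of the path and -0.09 e on C2 at the transition state.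

That leaves the energy. What follows is electronic energy at ωB97X-D/def2-TZVP on geometries from B3LYP-D3(BJ)/def2-SVP in the gas phase wherever nothing else is named, with each barrier counted from the reactant at its lowest located minimum. Over the whole step the computed result is a reaction energy of -21.2 kcal/mol in electronic energy between the separate, relaxed molecules of the two sides at ωB97X-D/def2-TZVP//B3LYP-D3(BJ)/def2-SVP in the gas phase. How high is the climb on the way there? The step passes over a barrier of 41.3 kcal/mol in electronic energy above the reactant at its lowest located minimum at ωB97X-D/def2-TZVP//B3LYP-D3(BJ)/def2-SVP in the gas phase. The blind forecast of 38.5 kcal/mol for the barrier in electronic energy above the reactant at its lowest located minimum at ωB97X-D/def2-TZVP//B3LYP-D3(BJ)/def2-SVP in the gas phase was 2.8 kcal/mol too low.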